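How does this pair of molecules end up as one five-membered ring, and what does the calculation find on the way?

Let us start at the reactant end and read the structures. The whole step is drawn here: `COC(=O)[C:9]#[N+:8][S-:5].O=C(C1CC1)[CH:7]=[CH2:3]>>COC(=O)[C:9]1=[N:8][S:5][C@H:7](C(=O)C2CC2)[CH2:3]1`. On the left stand two separate molecules. In the first, C9 carries a methyl ester group and is joined by a triple bond to N8; N8 bears a formal plus charge and is bonded to S5, which bears a formal minus charge. In the second, C7 and C3 share a double bond; C3 is a methylene end, and C7 carries a ketone group whose other side is a cyclopropyl ring.

The step drawn here, read from left to right, is a 1,3-dipolar cycloaddition of a nitrile sulfide to an alkene.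

Now compare the two sides. On the right, C9, N8, S5, C7 and C3 make up a five-membered ring. Two bonds are new: C9-C3 forms, and S5-C7 forms. C3-C7 drops to a single bond. C9-N8 is drawn as a triple bond on the left and as a double bond on the right. The ester group stays on C9, and the ketone group stays on C7, which is drawn as a stereocentre.

That leaves several things open. Where on the path does the transition state lie? How high is it? Do C9-C3 and S5-C7 change together or one after the other? Does the path run in one stage or in several?

Two conventions come in here. What follows is electronic energy at B3LYP-D3(BJ)/def2-SVP in the gas phase wherever nothing else is named, with each barrier counted from the complex of the two partners. Bond orders are Wiberg bond orders in the IAO basis and charges are IAO charges.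

Begin with the pairs of atoms that end up bonded, C9 with C3 and S5 with C7, and with the energy beside them. 3% into the stretch of the path in which the bonds change, the electronic energy at B3LYP-D3(BJ)/def2-SVP in the gas phase stands at 6.0 kcal/mol above the complex of the two partners; C9-C3 is 2.66 Å long (bond order 0.06), S5-C7 is 3.13 Å long (0.05).

Now look for the saddle point of the path. Where does it come? The transition state comes at 28% of the stretch of the path in which the bonds change. Judged by how far the bond changes have come, the transition state is early.

The climb to that point comes out as an 8.5 kcal/mol barrier in electronic energy above the complex of the two partners at B3LYP-D3(BJ)/def2-SVP in the gas phase. Right beside it stands a 10.6 kcal/mol barrier in electronic energy above the complex of the two partners at ωB97M-V/def2-TZVP//B3LYP-D3(BJ)/def2-SVP in the gas phase.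

How far along the stretch does each of the two new bonds reach its midpoint? C9-C3 is half changed at 42% of the stretch of the path in which the bonds change, and S5-C7 is half changed at 55% of that stretch.

And the shape of the whole profile? The path runs in one stage.

Return to the same pairs of atoms, and to the energy, at a point beyond the transition state. 75% into the stretch of the path in which the bonds change, the electronic energy at B3LYP-D3(BJ)/def2-SVP in the gas phase stands at 17.0 kcal/mol below the complex of the two partners; C9-C3 is 1.57 Å long (bond order 0.93), S5-C7 is 2.46 Å long (0.64). The point at 75% of that stretch is not the path's end: its energy stands 20.2 kcal/mol above the minimum at the product end of the path. The whole path carries a reaction energy in electronic energy between the minima at the two ends of the path at B3LYP-D3(BJ)/def2-SVP in the gas phase that comes to -37.2 kcal/mol. For steps of this kind the more reliable ωB97M-V/def2-TZVP puts the reaction energy about 10 kcal/mol lower than B3LYP-D3(BJ)/def2-SVP does, which would make it about -47 kcal/mol for this step.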